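On seeing `C[C:1](C)=[N:7][CH2:6][OH:2]` beside `C[C:1](C)([N:7]=[CH2:6])[OH:2]`, the forecaster thought of a hydroxyl oxygen handed from one carbon to another over a nitrogen. Read from the drawn structures, C6-O2 breaks and C1-O2 forms. C1-N7 drops to a single bond and C6-N7 rises to a double bond. The reacting atoms C1, N7, C6 and O2 form a ring of four atoms at the transition state.

What would have to be known to name a barrier from the drawings alone? The forecaster reasoned that a heavy atom sliding over a three-atom frame would be orbitally disfavoured. It reasoned that the small ring would add to the cost. The forecaster argued that the lone pairs on oxygen could ease this by reaching toward C1 while the old bond loosened. In the forecaster's view the two methyl groups would support positive character on C1, and the nitrogen lone pair would push density toward C6. The forecaster concluded that the barrier should remain high all the same.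

And what would fix the look of the transition state? The forecaster reasoned that both sides have the same kinds of bond, one carbon-oxygen single bond and one carbon-nitrogen double bond. It inferred that the energies of the two sides should lie close to each other. The forecaster concluded that such an even exchange should give a central transition state, with both carbon-oxygen distances expected to be stretched to one common value.

The RGD1 data set gives the saddle point and the energies: electronic energies at B3LYP-D3/TZVP in the gas phase, each side as the set optimised it. Ours, on the set's geometries, are the bond orders (Wiberg, IAO basis) and the IAO charges, at B3LYP-D3(BJ)/def2-SVP. The set assigned the saddle point to this reaction with a trained classifier, and it reports no path followed from it at a DFT level.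

The sceptic's opening question concerns geometry: how far is the oxygen from each carbon at the saddle point? For the new contact the optimised structure has C1-O2 at 2.06 Å at the transition state. On that distance, the forecast of 1.95 Å for C1-O2 came out 0.11 Å too short, which counts as a hit. The old contact appears as C6-O2 at 1.98 Å. The forecast of 1.95 Å for C6-O2 came out 0.03 Å too short, which counts as a hit.

A length alone says nothing on how much bonding remains, and bond orders have to be asked for next. The oxygen is found with C1-O2 with a bond order of 0.41 and C6-O2 with a bond order of 0.47. The nitrogen is tied to its two carbons by C1-N7 with a bond order of 1.32 and C6-N7 with a bond order of 1.45. Set against reactant and product, what share of each change do these values stand for? C1-O2 has made 42% of its change in bond order at the transition state, and C6-O2 has made 53% of its change in bond order. Over both, the two forming and breaking bonds have made 47% of their change in bond order on average, and the analysis assigns a synchronicity of 0.89 at the transition state. As to where the saddle point lies between the two sides: the blind forecast that the transition state would be central holds: the saddle point is central.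

Now the energies, and the balance of the two sides comes up before the height. The calculation gives a reaction energy of 0.1 kcal/mol. The way back has a 61.6 kcal/mol reverse barrier above the product. How high is the forward climb? The data set's answer is a barrier of 61.7 kcal/mol above the reactant. Here the blind forecast of 40.0 kcal/mol for the barrier came out 21.7 kcal/mol too low.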